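The nitrone `C=CC[N+:9](=[CH2:3])[O-:6]` carries an allyl group on N9, which also holds the oxygen O6 and the formal positive charge, while O6 bears the formal negative charge. The double bond from N9 runs to C3, an unsubstituted methylene carbon. In the alkene `COC[C:2](C)=[CH2:5]`, C2 bears a methyl group and a methoxymethyl group, and its double bond runs to C5, a methylene end with no substituent. The drawn result is `C=CC[N:9]1[CH2:3][C@@:2](C)(COC)[CH2:5][O:6]1`, in which N9, C3, C2, C5 and O6 make up a five-membered ring. Two bonds form, C3-C2 and O6-C5. C3-N9 drops to a single bond, and C2-C5 drops to a single bond. C2 ends as a quaternary centre that keeps its methyl and methoxymethyl groups.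

The step drawn here, read from left to right, is a 1,3-dipolar cycloaddition of a nitrone to an alkene.

The forecaster thought that the alkene carried no conjugating group to activate it. The forecaster judged that the unsubstituted methylene at C3 offered no strong electronic push either. It concluded that the barrier should be that of a plain, unactivated case. It thought that the two groups on C2 would add some cost at the forming C3-C2 bond. The forecaster argued that trading two pi bonds for two sigma bonds should make the step strongly exothermic. It thought that the quaternary centre at C2 would give back part of that gain, while the step should remain clearly exothermic.

The transition state is exo, and its reacting atoms form a ring of five atoms. The height of the climb to it needs a convention. The setting, unless another is named: electronic energy, ωB97M-V/def2-TZVP//B3LYP-D3(BJ)/def2-SVP, the gas phase, with a barrier measured from the separated molecules. The saddle point of the step presents a 14.2 kcal/mol barrier in electronic energy above the separated molecules at ωB97M-V/def2-TZVP//B3LYP-D3(BJ)/def2-SVP in the gas phase. The blind forecast of 15.0 kcal/mol for the barrier in electronic energy above the separated molecules at ωB97M-V/def2-TZVP//B3LYP-D3(BJ)/def2-SVP in the gas phase proved 0.8 kcal/mol too high, which counts as a hit.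

The separated molecules are one possible zero. The two partners also meet in a complex at the reactant end of the path, and that minimum is a starting point of its own. The same saddle point carries a 20.2 kcal/mol barrier in electronic energy above the complex of the two partners at ωB97M-V/def2-TZVP//B3LYP-D3(BJ)/def2-SVP in the gas phase. The gap between these two zeros can be read at the level of the geometry as well. Counted from the complex of the two partners the barrier in electronic energy at B3LYP-D3(BJ)/def2-SVP in the gas phase is 8.3 kcal/mol higher than counted from the separated molecules. Keep basis-set superposition in mind: with a double-zeta basis, partners that sit close use each other's basis functions, so the complex and the saddle point both come out a few kcal/mol too low relative to the separated molecules.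

A second variable is the level of theory, with the geometries held fixed while the energy is evaluated anew. Level after level on the same structures (the saddle point and the minima on both sides, from B3LYP-D3(BJ)/def2-SVP), the barrier in electronic energy above the separated molecules in the gas phase reads 8.1 kcal/mol at B3LYP-D3(BJ)/def2-SVP, 14.2 kcal/mol at B3LYP-D3(BJ)/def2-TZVP, 9.4 kcal/mol at M06-2X/6-31G(d), 10.0 kcal/mol at ωB97X-D/def2-SVP and 14.2 kcal/mol at ωB97M-V/def2-TZVP. With the basis set kept, from B3LYP-D3(BJ)/def2-SVP to ωB97X-D/def2-SVP//B3LYP-D3(BJ)/def2-SVP the barrier, counted from the separated molecules, rises by 1.9 kcal/mol; both barriers are in electronic energy in the gas phase. With the functional kept, from B3LYP-D3(BJ)/def2-SVP to B3LYP-D3(BJ)/def2-TZVP//B3LYP-D3(BJ)/def2-SVP the barrier, counted from the separated molecules, rises by 6.1 kcal/mol; both barriers are in electronic energy in the gas phase. With both changed, from B3LYP-D3(BJ)/def2-SVP to M06-2X/6-31G(d)//B3LYP-D3(BJ)/def2-SVP the barrier, counted from the separated molecules, rises by 1.3 kcal/mol; both barriers are in electronic energy in the gas phase.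

What remains is where the step leads. The step shows a reaction energy that comes to -27.0 kcal/mol in electronic energy between the minima at the two ends of the path at ωB97M-V/def2-TZVP//B3LYP-D3(BJ)/def2-SVP in the gas phase. The path carries a reaction energy that comes to -21.7 kcal/mol in electronic energy between the minima at the two ends of the path at B3LYP-D3(BJ)/def2-SVP in the gas phase. The overall change is a reaction energy that comes to -34.3 kcal/mol in electronic energy between the separate, relaxed molecules of the two sides at ωB97M-V/def2-TZVP//B3LYP-D3(BJ)/def2-SVP in the gas phase. The blind forecast of -32.0 kcal/mol for the reaction energy in electronic energy between the separate, relaxed molecules of the two sides at ωB97M-V/def2-TZVP//B3LYP-D3(BJ)/def2-SVP in the gas phase proved 2.3 kcal/mol too high.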